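`C/[C:6](=[O+:4]/[NH-:7])[N:3](C)[CH3:8]`

The methyl carbon C8 has to leave N3 and end on N7: C8-N7 forms and C8-N3 breaks. In the reactant `C/[C:6](=[O+:4]/[NH-:7])[N:3](C)[CH3:8]`, C8 is one of two methyl groups on N3, and N3 is bonded to C6. C6 is drawn with a double bond to O4, which bears the positive formal charge, and O4 is bonded to N7, which bears the negative one and carries a hydrogen.

What becomes of the atoms between the two nitrogens? In the product `C/[C:6]([O:4][NH:7][CH3:8])=[N:3]/C`, C6-N3 rises to a double bond and C6-O4 drops to a single bond. No formal charge is drawn in the product, N3 keeps one methyl group, and N7 holds the hydrogen and C8.

Where do the structures come from? The saddle point and the minima on both sides of it were optimised at B3LYP-D3(BJ)/def2-SVP in the gas phase. The other levels are single points on those structures.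

How high is the barrier for this methyl shift at the geometry's own level, and what does each of the other levels give? A convention is needed to begin with: energies are given in electronic energy at B3LYP-D3(BJ)/def2-SVP in the gas phase, unless something else is named, and a barrier is counted from the minimum at the reactant end of the path.

For the transfer of C8 the optimisation level yields a 51.1 kcal/mol barrier in electronic energy above the minimum at the reactant end of the path at B3LYP-D3(BJ)/def2-SVP in the gas phase.

What comes out with the same name but without the dispersion term? The single points return a 51.9 kcal/mol barrier in electronic energy above the minimum at the reactant end of the path at B3LYP/def2-SVP//B3LYP-D3(BJ)/def2-SVP in the gas phase.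

And with the remaining level? Here the result is a 52.5 kcal/mol barrier in electronic energy above the minimum at the reactant end of the path at ωB97M-V/def2-TZVP//B3LYP-D3(BJ)/def2-SVP in the gas phase.

What lies at the product end of the path? The geometry's own level gives a reaction energy in electronic energy between the minima at the two ends of the path at B3LYP-D3(BJ)/def2-SVP in the gas phase that comes to -33.1 kcal/mol. The second level has a reaction energy in electronic energy between the minima at the two ends of the path at B3LYP/def2-SVP//B3LYP-D3(BJ)/def2-SVP in the gas phase that comes to -34.2 kcal/mol. The third has a reaction energy in electronic energy between the minima at the two ends of the path at ωB97M-V/def2-TZVP//B3LYP-D3(BJ)/def2-SVP in the gas phase that comes to -36.7 kcal/mol.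

How do the two other barriers stand against that of the optimisation level? Taking the levels in the same order, set against B3LYP-D3(BJ)/def2-SVP, B3LYP/def2-SVP//B3LYP-D3(BJ)/def2-SVP moves the barrier, counted from the minimum at the reactant end of the path, by 0.8 kcal/mol, which counts as about the same, both in electronic energy in the gas phase.

Set against B3LYP-D3(BJ)/def2-SVP, ωB97M-V/def2-TZVP//B3LYP-D3(BJ)/def2-SVP raises the barrier, counted from the minimum at the reactant end of the path, by 1.4 kcal/mol, both in electronic energy in the gas phase.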